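`[CH:8]#[N+:4][S-:2].C[C:5]1=[CH:6]CCCC1=O>>C[C@@:5]12C(=O)CCC[C@@H:6]1[S:2][N:4]=[CH:8]2`

`[CH:8]#[N+:4][S-:2].CO[C:5]1=[CH:6]CCCC1=O>>CO[C@:5]12C(=O)CCC[C@H:6]1[S:2][N:4]=[CH:8]2`

As drawn, from left to right, either reaction is a 1,3-dipolar cycloaddition of a nitrile sulfide to an alkene.

One thing separates the two drawings: the methyl member carries a methyl group on C5 of the ring, and the methoxy member carries a methoxy group on that same atom. Everything else is shared. The three-atom partner in both is the parent nitrile sulfide, a chain of C8, N4 and S2 with a hydrogen on C8, drawn with a plus charge on N4 and a minus charge on S2. The alkene partner is a six-membered ring ketone, a cyclohexenone, whose ring double bond runs from C5 to C6. C5 is joined directly to the ketone carbon, and C6 bears one hydrogen. Two bonds form: C8-C5 and S2-C6. No bond is drawn as breaking outright. C5-C6 drops to a single bond, and C8-N4 goes from a triple bond to a double bond. The changed group sits on C5, an atom that gains a bond. Each product has a new five-membered ring of C5, C8, N4, S2 and C6, containing a carbon-nitrogen double bond and fused along C5-C6 to the six-membered ketone ring. In both products C5 keeps its group and has no hydrogen.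

The zero of both barriers is the separated molecules; electronic energy and the gas phase hold for every barrier here; each structure is the one optimised at B3LYP-D3(BJ)/def2-SVP, whatever the level of its energy; two barriers that lie 1.0 kcal/mol or less apart count as too close to call.

The methyl member's barrier stands at 2.1 kcal/mol and the methoxy member's at 5.0 kcal/mol at B3LYP-D3(BJ)/def2-SVP; the methyl member's is the lower by 2.9 kcal/mol.

At ωB97M-V/def2-TZVP one finds a barrier of 6.2 kcal/mol for the methyl member and of 10.1 kcal/mol for the methoxy member: the two lie 3.9 kcal/mol apart, and the methyl member has the lower barrier.

With the change of level the methyl member's barrier moves by +4.1 kcal/mol and the methoxy member's by +5.1 kcal/mol: the gap (the methoxy member's barrier less the methyl member's) goes from +2.9 kcal/mol to +3.9 kcal/mol and so moves by 1.0 kcal/mol.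

Over 522 counted pairs, made of 364 reactions of this class, 5.1 kcal/mol is the median size of a barrier's move and 0.4 kcal/mol that of a gap's; eight of ten gaps move by 0.8 kcal/mol or less; counted over the 284 pairs whose gap is called at B3LYP-D3(BJ)/def2-SVP: the same order at ωB97M-V/def2-TZVP in 243, the other order in none, too close to call in 41; this pair is among those counted.

For a further pair of this class, what the gap is at B3LYP-D3(BJ)/def2-SVP serves as the estimate at ωB97M-V/def2-TZVP, and 0.8 kcal/mol is what eight of ten keep within; a single barrier is another matter: its median move, 5.1 kcal/mol, is at least twice the gap's, 0.4 kcal/mol; how true either level is lies outside these numbers.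

For this pair the gap's move is 1.0 kcal/mol: beyond the 0.8 kcal/mol of eight in ten; and the order stands: the lower barrier is the methyl member's at B3LYP-D3(BJ)/def2-SVP and at ωB97M-V/def2-TZVP.

How often such an estimate holds was counted on some computed cases of the class; for further cases it may hold less often.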